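For the step `COC(OC)[CH2:8][C:7](C)(C)[N+:9](=[O:5])[O-:4]>>COC(OC)[CH:8]=[C:7](C)C.[N:9](=[O:5])[OH:4]`, in which the H8-O4 bond has to be made and the H8-C8 and C7-N9 bonds have to be broken, how high is the barrier?

As drawn, from left to right, this step is a five-centre loss of nitrous acid from a nitroalkane.

The reactant `COC([CH2:8][C:7](C)(C)[N+:9](=[O:5])[O-:4])OC` is a nitroalkane whose chain ends in an acetal carbon with two methoxy groups. The reacting carbons are neighbours. C7 is quaternary: it bears two methyl groups, the nitro nitrogen N9 and C8. C8 is a methylene carbon: it bears H8, a second hydrogen and the acetal carbon. N9 carries a formal positive charge, with O5 joined to it by a double bond and O4 by a single bond; O4 carries a formal negative charge. On the product side, C8-C7 rises to a double bond in the alkene `COC([CH:8]=[C:7](C)C)OC`, where C8 now bears one hydrogen and the acetal carbon and C7 bears its two methyl groups. The other product, `[O:5]=[N:9][OH:4]`, is uncharged and has the former H8 on O4.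

Harmonic frequencies, geometries and energies all come from B3LYP-D3(BJ)/def2-SVP, gas phase; both barriers are heights above the reactant at its lowest located minimum; throughout this class one molecule passes through the saddle point.

No vibration is ever at rest; what all of them keep at absolute zero is the zero-point energy, and its change enters the barrier.

The electronic barrier of this step, 43.7 kcal/mol, becomes 38.3 kcal/mol with zero-point energy: the correction amounts to -5.4 kcal/mol.

A median correction of -5.3 kcal/mol comes from 94 counted steps of the class; the range -5.5 kcal/mol to -4.9 kcal/mol covers four of five; the step told here lies inside that range.

With 5.3 kcal/mol taken off, the electronic barrier met the barrier with zero-point energy within 0.4 kcal/mol in at least four of five counted steps; the same serves for a further step of the class.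

Checked on this step itself: 38.4 kcal/mol from the rule, 38.3 kcal/mol from the calculation, a distance of 0.1 kcal/mol, inside the margin.

How often such an estimate holds was counted on some computed cases of the class; for further cases it may hold less often.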